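`Cc1ccc2cc(/C=C/C(=O)c3ccccn3)[c:4]([Br:2])nc2c1.[Cu:3]<-1([N:1]2C(=O)CCC2)<-[n]2ccccc2-c2[n]1cccc2`

Ring nitrogens of a chelate and the amide nitrogen N1 sit next to the copper atom Cu3 in `Cc1ccc2cc(/C=C/C(=O)c3ccccn3)[c:4]([Br:2])nc2c1.[Cu:3]<-1([N:1]2C(=O)CCC2)<-[n]2ccccc2-c2[n]1cccc2>>[Cu:3]<-1([Br:2])(<-[n]2c(cccc2)-c2cccc[n]12)([N:1]1CCCC1=O)[c:4]1nc2c(cc1/C=C/C(c1ncccc1)=O)ccc(c2)C`. Energies and geometries were computed with OrbMol v2 (a neural network potential). In the starting complex Cu3 carries bipyridine and a deprotonated pyrrolidinone. The chelate consists of pyridine rings joined by a single carbon-carbon bond at the positions beside their nitrogens. N1 belongs to a lactam ring, with a carbonyl group on the carbon beside it and a chain of methylene groups closing the ring. In the drawing an arrow marks a bond for which the ligand gives both electrons. The partner is a substituted quinoline. Its ring carbon C4 sits beside the ring nitrogen and carries Br2. The neighbouring ring carbon carries an alkene chain that ends in a ketone, and the ketone carbonyl joins a pyridine ring at the position beside its nitrogen. A methyl group sits on the benzo ring of the quinoline. The end drawing keeps N1 and both chelate nitrogens on Cu3, and the alkene chain and ketone stay untouched. By the drawing, Cu3-C4 and Cu3-Br2 form, and C4-Br2 breaks. The step is the cleavage of an aryl-halogen bond at a neutral copper complex, an oxidative addition.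

What does the drawing leave open? Do the molecules start apart or together? The two molecules lie together as one complex at the start. Does the halogen-bearing carbon already touch the metal? The aryl halide is not yet bound to Cu3 at the start, and its approach is part of the climb. Which spin state was followed? All three points were computed with paired spins, as a singlet. What level stands behind the numbers? OrbMol v2 approximates ωB97M-V with def2-TZVPD.

How far does the halogen travel? C4-Br2 runs from 1.91 Å through 2.23 Å in the transition state to 2.91 Å. How does the new carbon-metal bond develop? At the transition state Cu3-C4 is 2.05 Å, in the product form 1.90 Å. And the new metal-halogen bond? Cu3-Br2 passes from 2.43 Å in the transition structure to 2.32 Å in the product form. How do the angles around Cu3 open? The angle C4-Cu3-Br2 is 59° in the transition structure and 87° in the product form, and the angle N1-Cu3-C4 is 91° at the saddle point and 84° in the product form. What happens to the link to the lactam nitrogen? At the transition state Cu3-N1 is 1.95 Å, in the product form 1.90 Å.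

On what scale do the energies stand? Values are gas-phase electronic energy, counted from the first minimum; every electronic energy holds a correction from a small network trained on like steps at ωB97M-V/def2-TZVPD. The step demands a climb of 22.2 kcal/mol to the saddle point. Just one starting arrangement and conformer of the partners was followed. Where does the step finish? The step ends 15.3 kcal/mol above its start. The product form faces a return barrier of 6.9 kcal/mol. What is left out of these numbers? The electronic energies hold no zero-point energy. What lies around this step? The other steps of the cycle were not computed.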